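The bonds that have to be made and broken carry their atom labels in this reaction: `CC(=O)O/[CH:3]=[CH:2]/[CH:5]=[CH2:8].C[C:7](c1ccco1)=[S:4]>>CC(=O)O[C@@H:3]1[CH:2]=[CH:5][CH2:8][S:4][C@@:7]1(C)c1ccco1`. As drawn, from left to right, this step is a hetero-Diels-Alder reaction of a diene with a thiocarbonyl compound.

The diene, `[CH2:8]=[CH:5]/[CH:2]=[CH:3]/OC(C)=O`, is a chain of four carbons in the sequence C3, C2, C5, C8, with the double bonds C3-C2 and C5-C8 joined through the single bond C2-C5. C3 is the substituted end of the chain: it bears one hydrogen and an acetoxy group, attached through oxygen, and the C3-C2 double bond is drawn trans. C8 is the unsubstituted methylene end. The thiocarbonyl partner, `C[C:7](=[S:4])c1ccco1`, is a thioketone with the double bond C7-S4, and C7 bears a methyl group and a furan ring, attached through the ring carbon next to the ring oxygen.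

Two bonds form. C3-C7 joins the acetoxy-bearing end of the diene to the thiocarbonyl carbon, and C8-S4 joins the methylene end to sulfur. C3-C2 drops to a single bond, as do C5-C8 and C7-S4, while C2-C5 rises to a double bond. The transition state is exo, and its reacting atoms form a ring of six atoms.

The product, `CC(=O)O[C@@H:3]1[CH:2]=[CH:5][CH2:8][S:4][C@@:7]1(C)c1ccco1`, holds a new six-membered ring of five carbons and one sulfur. In it, C3 bears the acetoxy group, C7 bears the methyl group and the furan ring, and S4 links C7 to the methylene carbon C8.

In this class two molecules meet at the saddle point; its barriers here are measured from the separated molecules, at B3LYP-D3(BJ)/def2-SVP, gas phase, on that level's own geometries and harmonic frequencies. Zero-point energy is what a molecule's vibrations keep at absolute zero; a barrier takes in its change from starting point to saddle point. With zero-point energy the barrier of this step reads 5.4 kcal/mol, in electronic energy 4.0 kcal/mol: they differ by the correction, +1.4 kcal/mol. Over 148 counted steps of the class: a median correction of +1.4 kcal/mol, +0.9 kcal/mol to +1.8 kcal/mol for four in five; this step's correction lies inside that range. Expect a further step's barrier with zero-point energy to be its electronic barrier plus 1.4 kcal/mol, with a margin of 0.5 kcal/mol, as in at least four of five counted steps of the class. For this step the sum is 5.4 kcal/mol, the computed barrier 5.4 kcal/mol: a gap of 0.0 kcal/mol, inside the margin. This step's electronic barrier is better taken from ωB97M-V/def2-TZVP, which on the same geometries gives 11.5 kcal/mol.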